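`C1(Cc2n3c(nn2)c(C(F)(F)F)c(cc3)[CH2:8][N:3]2[CH2:7][CH2:1][CH2:5][C@@H:2]([c:4]3ccccc3)[CH2:6]2)CC1`

A: A triazole and a pyridine are fused along a carbon-nitrogen bond. The pyridine carries a trifluoromethyl group and, beside it, the methylene C8, which leads to N3 of a piperidine. C2 of that piperidine holds a phenyl ring through C4, and a cyclopropylmethyl group sits on the triazole.

B: Here it is: `C1(Cc2n3c(nn2)c(C(F)(F)F)c(cc3)[CH2:8][N:3]2[CH2:7][CH2:1][CH2:5][C@@H:2]([c:4]3ccccc3)[CH2:6]2)CC1`. The moving part is the ring C7-C1-C5-C2-C6-N3.

A: The motion is a piperidine ring passing out of its chair.

B: The chair is the one in which C4 on C2 is axial and C8 on N3 is axial.

A: Structures and energies were computed with OrbMol v2 (a neural network potential).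

B: Whether this chair is the lower of the two was not computed.

A: The forecaster, working blind, began from N3 and C2, both bonded to C6, and saw that axial C8 and axial C4 pointed the same way on one face of the ring. The forecaster judged this chair already strained and splayed, with the ring flattened around C6. The forecaster then reasoned that the clash would ease as the torsions around C6 opened and C8 and C4 moved apart, and that this release would begin before the transition state, trimming the barrier of an ordinary piperidine and trimming the end point further. The forecaster also weighed the attraction between the phenyl ring and the fused bicycle in the folded start, concluding that twisting would lose part of it and that the twist-boat would stay above the start. The forecaster set aside the trifluoromethyl and cyclopropylmethyl groups as too remote to act except through small adjustments of the arm. The forecaster therefore settled on a reduced barrier and a twist-boat only slightly above the start.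

B: A chair stands at the start and a twist-boat at the end. The total pucker of the ring moves from 0.53 Å through 0.53 Å in the transition state to 0.75 Å.

A: The potential mimics ωB97M-V with def2-TZVPD.

B: The angle sum at N3 is about 340° in the chair, 338° at the saddle and about 345° in the twist-boat. What barrier came out?

A: Energies are gas-phase electronic energy, counted from the starting minimum. The calculation yields a barrier of 10.0 kcal/mol.

B: The path was followed from a single starting conformer.

A: For the barrier the forecast came to 8.5 kcal/mol, 1.5 kcal/mol too low. Counted from the start, the final form is 4.1 kcal/mol higher. The profile also holds 5.9 kcal/mol for the reverse step.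

B: For end minus start the forecast stood at 2.0 kcal/mol, 2.1 kcal/mol too low.

A: This is the first leg of a ring inversion; the way on to the other chair was not computed.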